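`CN(C)[C:4](=O)[C@@H:7]1[CH2:5][C@H:2]([c:1]2cccc(-n3ncc(C(=O)O)c3C3CC3)c2)[CH2:6][CH2:3][CH2:8]1`

The drawing opens at the pyrazole, which carries a carboxylic acid and a cyclopropyl group on neighbouring carbons. A ring nitrogen of the pyrazole joins a benzene ring, and C1 of that benzene ring, meta to the nitrogen, is bonded to C2 of a saturated carbocycle. From C2, the ring atom C5 leads to C7, which bears the dimethylamide carbon C4. The ring continues through C8, C3 and C6 back to C2, and all of these ring atoms take part in the motion. No bond forms or breaks: this is a cyclohexane ring moving out of its chair. In the chair, C4 on C7 is axial and C1 on C2 is axial. A chair stands at the start and a twist-boat at the end. The source of the energies and coordinates is OrbMol v2 (a neural network potential).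

Working from the drawing alone, the forecaster began with the chair, where the aryl group on C2 and the amide carbon C4 on C7, parted only by C5, pointed the same way on the same face and also pressed against the axial hydrogen on their side. That placed the start well above its diequatorial partner and made it a shallow, crowded reference point. An unsubstituted ring, the forecaster recalled, paid a substantial price to reach the top and ended well above its chair. Here the twisting ring opened the angle between the axial bonds and let C4 and C1 splay apart, and part of that relief already arrived on the way up, so the barrier was expected to fall noticeably. It was not expected to vanish, since eclipsing along C8-C3 and neighbouring bonds still had to be paid. The twist-boat was thought to shed most of its usual penalty and lie only slightly above the start, kept from dropping below it by the lost attractive contact between the amide and the aromatic ring. The distant pyrazole acid and cyclopropyl groups were treated as spectators.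

The potential was fitted to ωB97M-V in def2-TZVPD. The calculation followed the ring from the chair over the top into the twist-boat. Gas-phase electronic energy is meant, measured from the starting minimum, unless noted. The step demands a barrier of 9.9 kcal/mol in electronic energy. The barrier is that of a single initial conformer. For the barrier in electronic energy the forecast was 7.5 kcal/mol, 2.4 kcal/mol too low. The same step carries a barrier of 9.6 kcal/mol in free energy at 298 K, low modes treated after Grimme. At the top the ring's puckering amplitude comes to 0.54 Å; it is 0.55 Å in the chair and 0.76 Å in the twist-boat. The end lies 5.2 kcal/mol above the start in electronic energy. In free energy at 298 K the end lies at 4.3 kcal/mol against the start. The guess for end minus start in electronic energy, 1.5 kcal/mol, came out 3.7 kcal/mol too low. The calculation also gives 4.7 kcal/mol in electronic energy for the reverse step. Whether this chair is the lower of the two was not computed. This is the first leg of a ring inversion; the way on to the other chair was not computed.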